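An acetyl group sits directly on a reacting carbon in each of the two molecules. The reaction as drawn is `CC(=O)[CH:9]=[N+:1]=[N-:8].CC(=O)[C:7]#[CH:3]>>CC(=O)[C@H:9]1[N:1]=[N:8][CH:3]=[C:7]1C(C)=O`. The step drawn here, read from left to right, is a 1,3-dipolar cycloaddition of a diazo compound to an alkyne.

The diazo compound is `CC(=O)[CH:9]=[N+:1]=[N-:8]`, a ketone. Its carbon next to the carbonyl group, C9, bears one hydrogen and is doubly bonded to N1. N1 carries the formal positive charge, and the terminal nitrogen, N8, carries the formal negative charge. The chain of C9, N1 and N8 is the three-atom unit of the reaction.

The alkyne is `CC(=O)[C:7]#[CH:3]`, also a ketone. Its triple bond runs between C7, which bears the acetyl group, and the terminal carbon C3, which bears a hydrogen. The carbons that carry the two acetyl groups, C9 and C7, are the ones that become bonded to each other.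

Two bonds form. C9-C7 is a new bond between those two carbons, and N8-C3 is a new bond between the terminal nitrogen and the terminal alkyne carbon. C9-N1 drops to a single bond. C7-C3 drops to a double bond. N1-N8 is drawn as a double bond in both the diazo compound and the product. No atom leaves, and both nitrogens remain in the product.

What is new in `CC(=O)[C@H:9]1[N:1]=[N:8][CH:3]=[C:7]1C(C)=O` is a ring of five atoms with no formal charges on N1 and N8. C9 is now a saturated ring carbon and a stereocentre, bearing its hydrogen and acetyl group. C7 bears its acetyl group and C3 its hydrogen, on the ring's carbon-carbon double bond. Neither acetyl group changes as drawn.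

Counted from the separated molecules: electronic energies, gas phase, geometries from B3LYP-D3(BJ)/def2-SVP throughout. This step's barrier reads 17.5 kcal/mol at M06-2X/def2-TZVP and 16.0 kcal/mol at ωB97M-V/def2-TZVP, a move by -1.5 kcal/mol. For that change the class's median is -1.9 kcal/mol over 226 steps computed alike; eight of ten lie between -2.4 kcal/mol and -1.4 kcal/mol; this step lies inside that span. In eight of ten or more of these steps the class's median, added to the barrier at M06-2X/def2-TZVP, gave the barrier at ωB97M-V/def2-TZVP to within 0.5 kcal/mol: on a next step of the class computed alike allow for that much. For this step the sum is 15.6 kcal/mol and the barrier at ωB97M-V/def2-TZVP 16.0 kcal/mol: 0.4 kcal/mol apart, within the allowance.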